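Student: What happens, bond by bond, in the step `c1ccc([N+:1]([BH3-:4])=[CH2:7])cc1>>c1ccc([N:1]([BH2:4])[CH3:7])cc1`?

Tutor: Let us read the drawing patiently. N1 carries a phenyl ring, the boron atom B4 and the methylene carbon C7, with a double bond to C7 and a formal positive charge, while B4 carries three hydrogens, one of them H4, and a formal negative charge. As drawn, from left to right, this step is a hydride shift from boron to carbon in the Lewis adduct of a borane and an imine. The step starts from the Lewis adduct of the borane and the imine, and the B-N bond stays; the saddle point and the path are computed here for that adduct alone, in the gas phase. Now the bonds. H4 leaves B4: the B4-H4 bond breaks, and the H4-C7 bond forms. The C7-N1 bond drops to a single bond. On the product side, C7 is a methyl group on N1, with H4 as its third hydrogen, B4 holds two hydrogens, and both formal charges are gone. A solvent model enters by single points alone, on the geometries optimised in the gas phase; each barrier stands above the reactant at its lowest located minimum; all barriers rest on electronic energies from B3LYP-D3(BJ)/def2-SVP. This step's barrier is 26.8 kcal/mol in the gas phase and 29.9 kcal/mol in a conductor-like polarizable continuum model of acetonitrile: a change of +3.1 kcal/mol. In the class as counted, 108 steps, eight of ten shifts lie from +1.9 kcal/mol to +3.3 kcal/mol, around a median of +2.7 kcal/mol; this step belongs to those counted and lies within that span. With a further step of the class in view, to get the barrier in the conductor-like model of acetonitrile, add 2.7 kcal/mol to the one in the gas phase, plus or minus 0.8 kcal/mol, the span's greatest distance from the median; no error of a continuum model is in that margin, only the spread of the shift. This step's barrier by the rule is 26.8 kcal/mol plus 2.7 kcal/mol, which is 29.5 kcal/mol; computed in the conductor-like model of acetonitrile, the barrier is 29.9 kcal/mol, and that leaves 0.4 kcal/mol, inside the margin; had nothing been added, 3.1 kcal/mol would lie between the two.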